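Start with what is drawn: `[C@@]12(O)C=C(C(=O)[C@H](C2=O)C(C)([C@H](O)C1)C)C[CH:7]=[CH2:1].[N+:5]([O-:2])#[C:9]c1ccc(cc1)F>>c1c(ccc(c1)[C:9]1=[N:5][O:2][C@H:7]([CH2:1]1)CC1C(=O)[C@@H]2C(=O)[C@@](C[C@@H](O)C2(C)C)(C=1)O)F`

As drawn, the step is a cycloaddition of a nitrile oxide to a terminal alkene.

On the left stands the substrate, a bridged ring system with two ketones, two hydroxyl groups and a carbon bearing two methyl groups. An allyl side chain hangs from its ring alkene, and the double bond of that chain runs between C7, the inner carbon, and C1, the terminal methylene carbon. Beside it stands the fluorophenyl nitrile oxide. Its C9 carries the aromatic ring and is triply bonded to N5, which bears a formal plus charge, and N5 is joined to O2, which bears a formal minus charge.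

On the right, C1-C9 forms and C7-O2 forms. C1-C7 becomes single, and C9-N5 is drawn as a double bond in the product. The product carries a new five-membered ring, while the bridged core stays as drawn.

The forecaster saw the structures, the changing bonds, the method and the questions, and no number. It reasoned that an alkene with only an alkyl substituent should have little electronic activation. It expected the bending of the dipole to cost a moderate amount of energy. The forecaster thought that dispersion contact with the large substrate would pull the barrier down. It argued that the hydroxyl and carbonyl groups could add electrostatic contact with the dipole oxygen. The forecaster concluded that these contacts would lower the apparent barrier.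

For the transition state, the forecaster expected C1-C9 to be the shorter of the forming bonds. It reasoned that unhindered terminal C1 and the dipole carbon C9 should bond more readily. It judged that C7-O2 would be longer, with substituted C7 and an oxygen that should bond at a greater distance.

Now the calculation. Coordinates and energies were produced by OrbMol v2 (a neural network potential). The potential mimics ωB97M-V with def2-TZVPD. A small network trained on similar steps at the potential's target DFT level corrected both geometries and energies. Gas-phase electronic energy is meant, measured from the separate molecules.

For this step the computation returns an 11.5 kcal/mol barrier. The blind forecast of 9.0 kcal/mol for the barrier ended up 2.5 kcal/mol too low. Across the arrow there is a reaction energy of -51.9 kcal/mol, between the separated, relaxed molecules of the two sides. One starting conformer lies behind the barrier.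

Next comes the question of how far the bonds have changed. GFN2-xTB supplied charges and Wiberg bond orders. The forming bonds appear as C1-C9 with a bond order of 0.27 in the transition structure and C7-O2 with a bond order of 0.19. The same structure also has C1-C7 with a bond order of 1.69, C9-N5 with a bond order of 2.06 and N5-O2 with a bond order of 1.38. On charge, the substrate has given up electron density at the transition state, and the fluorophenyl nitrile oxide has taken up electron density at the saddle point.

Now the distances. The optimised product has C1-C9 at 1.51 Å at the path's end and C7-O2 measuring 1.44 Å at the end of the path. The saddle structure shows C1-C9 measuring 2.20 Å at the saddle. The forecast of 2.24 Å for C1-C9 was 0.04 Å too long. For the carbon-oxygen bond, the same structure gives C7-O2 at 2.25 Å in the transition state. The guess of 2.42 Å for C7-O2 ended up 0.17 Å too long.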